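Which groups sit on and next to the reacting atoms of the cation in `CC(C)(C)[C+]([CH:9]=[CH2:1])[C:6](C(F)(F)F)=[CH2:3]>>CC(C)(C)C1=[C:6](C(F)(F)F)[CH2:3][CH2:1][CH+:9]1`? C6 bears a trifluoromethyl group and is double-bonded to C3, a bare methylene end. C9 bears one hydrogen and is double-bonded to C1, a second methylene end. C6 and C9 are both bonded to one unlabelled central carbon, which carries the formal positive charge and a tert-butyl group.

The step drawn here, read from left to right, is a 4 pi electrocyclic ring closure of a pentadienyl cation.

What is the shape of the reactant as drawn? It holds no ring. Five carbons run in one open chain, in the sequence C3, C6, the central carbon, C9, C1, and the formally charged carbon stands in the middle of that chain, with a double bond on each side. The tert-butyl group and the trifluoromethyl group branch off this chain.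

Which bonds change between the labelled atoms? C1-C3 forms and joins the two methylene ends of the chain. C1-C9 drops to a single bond, and C6-C3 drops to a single bond. One new bond forms, and no bond breaks.

What is new in the product? A five-membered ring of carbons is closed by the new bond, and C1 and C3 are now its two adjacent methylene groups. A double bond joins C6, still bearing the trifluoromethyl group, to the ring carbon that bears the tert-butyl group. The formal positive charge now stands on C9, which keeps its one hydrogen.

Gas phase, electronic energies, barriers from the reactant at its lowest located minimum; the geometries come from B3LYP-D3(BJ)/def2-SVP. Between B3LYP/def2-SVP and B3LYP-D3(BJ)/def2-SVP this step's barrier moves by 0.0 kcal/mol: from 7.3 kcal/mol to 7.3 kcal/mol. For that change the class's median is -1.3 kcal/mol over 188 steps computed alike; eight of ten lie between -2.4 kcal/mol and -0.2 kcal/mol; this step lies over the upper end of that span. The barrier at B3LYP/def2-SVP with the class's median added came within 1.1 kcal/mol of the barrier at B3LYP-D3(BJ)/def2-SVP in eight of ten or more of these steps: allow for as much on a next step of the class. On this step itself 7.3 kcal/mol with the median added gives 6.0 kcal/mol, 1.3 kcal/mol from the 7.3 kcal/mol at B3LYP-D3(BJ)/def2-SVP: outside that allowance; with nothing added the two barriers lie 0.0 kcal/mol apart; this step is one of the 188 steps counted.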